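Study notes on one step: which bonds have to be made and which broken in `C[N-:5][N+:1]#[C:9]c1ccc(F)cc1.CO[C:6]#[CH:2]>>CO[c:6]1[c:9](-c2ccc(F)cc2)[n:1][n:5](C)[cH:2]1`?

The step drawn here, read from left to right, is a 1,3-dipolar cycloaddition of a nitrile imine to an alkyne.

C9-C6 forms and N5-C2 forms: those are the two bonds to make, each running from one molecule to the other. Nothing is cut outright as drawn. What changes at the other reacting bonds is the drawing of the two triple bonds: C9-N1 and C6-C2 are each triple on the left, and on the right each is a bond of the new ring, with its two atoms still joined.

The first reactant is the nitrile imine. Its N5 carries a methyl group and a formal minus charge, its N1 carries a formal plus charge, and its C9 carries a para-fluorophenyl group. The second reactant is methoxyacetylene, a terminal alkyne: C6 carries the methoxy group through its oxygen, and C2 carries the one hydrogen.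

The product is a single neutral molecule, a pyrazole, whose five-membered ring is made up of N5, N1, C9, C6 and C2, with neither formal charge left in the drawing. The orientation as drawn puts the methoxy group and the para-fluorophenyl group on neighbouring ring carbons, and the hydrogen on C2 next to the methyl group on N5.

Throughout this class two molecules become one; everything here is at B3LYP-D3(BJ)/def2-SVP in the gas phase, the geometries and harmonic frequencies too; the two reaction energies told here are taken between the separate, relaxed molecules of the two sides, as the product side's energy less the reactant side's. This step's reaction energy: -116.9 kcal/mol in electronic energy, -111.0 kcal/mol with zero-point energy; the correction is +5.9 kcal/mol. Every vibration keeps some energy even at absolute zero, its zero-point energy; one molecule made from two has more vibrations than the two had together. Taking every class together, over 22,029 computed steps in which two molecules become one, none larger than 28 non-hydrogen atoms, the corrections have their median at +4.5 kcal/mol; +3.4 kcal/mol to +5.6 kcal/mol holds four in five; where no class is known, add 4.5 kcal/mol to the electronic reaction energy and keep a margin of 1.1 kcal/mol. That margin comes from the classes counted, most of them cycloadditions, and holds less often outside them. In this class by itself 384 steps are counted: a median correction of +5.8 kcal/mol, with four in five from +5.3 kcal/mol to +7.0 kcal/mol; the step told here stands inside that range. On a further step of the class the estimate of the reaction energy with zero-point energy is its electronic reaction energy plus 5.8 kcal/mol, give or take 1.2 kcal/mol, that range's farthest reach from its median; the two margins come from how far the corrections scatter; the error of the level itself is in neither. Here the rule by the count of molecules yields -112.4 kcal/mol and the calculation -111.0 kcal/mol: a gap of 1.4 kcal/mol, outside that rule's margin of 1.1 kcal/mol. The class's rule, worked likewise: -116.9 kcal/mol plus 5.8 kcal/mol gives -111.1 kcal/mol, 0.1 kcal/mol from the computed -111.0 kcal/mol, inside the class's margin of 1.2 kcal/mol; here the class's rule comes nearer.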